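Notes for later, drawings on top: the first reaction is `N[C:7](O)=[CH2:3].C=[C:5](C)[CH:11]=O>>C=[C:5](C)[CH2:3][C@:7](N)(O)[CH:11]=O`, and the second reaction is `[H]/N=[CH:1]/C.N[CH:12]=[O:9]>>[H]/N=[C:1](/C)[O:9][CH2:12]N`. For the skeletal swap between an amino-hydroxy alkene and an unsaturated aldehyde, and for the joining of an imine to formamide through a shifted hydrogen and a new carbon-oxygen bond, how far apart do the two barriers stand in electronic energy, and how far apart in free energy?

Start with the alkene of the first reaction. It is a two-carbon unit: a methylene end, C3, double-bonded to C7, and C7 carries an amino group and a hydroxyl group. Both of those groups sit on the same carbon, and C3 carries nothing but its hydrogens. The other reactant is an unsaturated aldehyde. Its branching carbon, C5, holds a methyl group and a methylene end through a double bond, and a single bond ties it to the aldehyde carbon C11.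

Reading the product off the labels, two bonds form: C5-C3 and C11-C7. One bond breaks: C5-C11. C7-C3 drops to a single bond. So the aldehyde group has left C5 and now stands on C7, and C3 has taken its place on C5. The methyl group and the methylene end on C5 stay where they were, and the aldehyde group comes through whole, its carbon-oxygen double bond intact. What is there at the end that was not there at the start is a chain in which C3 is a methylene link between C5 and C7. C7 is now a saturated carbon with four different groups on it: the amino group, the hydroxyl group, C11 and C3. The product is drawn with a defined configuration at C7. The hydrogens stay on the atoms that held them at the start: the amino group, the hydroxyl group, the two methylene ends, the methyl group and the aldehyde carbon. The reacting atoms C3, C5, C7 and C11 are all carbon, and at the transition state they form a ring of four atoms.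

Now the second reaction. In the imine, C1 bears a methyl group and a hydrogen, H1, and is double-bonded to a nitrogen that carries a hydrogen of its own. Formamide is the other reactant: C12 bears an amino group and a hydrogen and is double-bonded to O9. Two bonds form here, H1-C12 and C1-O9, and one breaks, C1-H1. C12-O9 drops to a single bond. So H1 has gone from C1 to C12, and O9 now bridges C1 and C12. C1 keeps its double bond to nitrogen and its methyl group, and at the end it carries an oxygen where it carried a hydrogen. C12 ends up a saturated carbon with an amino group, O9 and two hydrogens, one of them the former H1. The other hydrogens stay put on the imine nitrogen, the methyl group, the amino group and C12. New at the end is a carbon-oxygen-carbon link, and the carbonyl group of formamide is gone. At the transition state C1, H1, C12 and O9 form a ring of four atoms.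

The two drawings share a shape of change: a ring of four atoms at the transition state, two bonds forming, one breaking, one double bond dropping to a single bond. No ring appears in any drawn molecule of either reaction. The first reaction shifts a carbon group and keeps its aldehyde; the second reaction shifts a hydrogen and spends its carbonyl double bond. The first product ends with a carbon-carbon double bond and an aldehyde on one chain, and the second product ends with a carbon-nitrogen double bond beside an oxygen link.

Setting the drawings side by side once more, in the second reaction a hydrogen is among the atoms whose bonds form or break, in the first reaction none is; both start from two molecules and end as one; the two are paired because their electronic barriers lie within 5.0 kcal/mol, their heavy atoms within three, they share no molecule and are not of one class.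

Each barrier is counted from the separated molecules; all stand at ωB97M-V/def2-TZVP on geometries from B3LYP-D3(BJ)/def2-SVP in the gas phase. Zero-point and thermal terms come from a frequency calculation at B3LYP-D3(BJ)/def2-SVP, at 298.15 K.

For the first reaction, in kcal/mol: 67.2 in electronic energy, 68.1 with zero-point energy, 67.0 as an enthalpy, 81.3 as a free energy (harmonic, 1 atm), 79.7 as a free energy (low modes after Grimme, 1 M).

The second reaction's barrier in kcal/mol: electronic energy 71.3; with zero-point energy 69.7; enthalpy 68.9; free energy (harmonic, 1 atm) 81.2; free energy (low modes after Grimme, 1 M) 79.5.

Moving the standard state from 1 atm to 1 M lowers both free-energy barriers by 1.9 kcal/mol at 298.15 K (RT ln 24.46): in each reaction two molecules become one saddle point. What is left of the last step once the standard state is set aside, about +0.2 in the first reaction and about +0.1 kcal/mol in the second, is the low modes' treatment after Grimme.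

In electronic energy the second reaction's barrier is the higher by 4.1 kcal/mol; in free energy (low modes after Grimme, 1 M) the two lie within 1.0 kcal/mol of each other: the gap has closed to within that mark. Zero-point energy gives +2.5, the step to enthalpy -0.3, the step to free energy +2.0 and the last step +0.1 kcal/mol to the first reaction's barrier less the second's: in sum +4.3 kcal/mol, from -4.1 kcal/mol in electronic energy to +0.2 kcal/mol in free energy (low modes after Grimme, 1 M); a plus raises the first reaction's barrier against the second's. The largest of the four parts is that of zero-point energy; that step leads in 57 of every 100 pairs of this kind (a hydrogen at the changing bonds in one reaction alone; both from two molecules to one) chosen as this one is, computed alike, in which one step leads at all. Adding zero-point energy moves the second reaction's barrier by -1.6 and the first reaction's by +0.9 kcal/mol: the second reaction's step is the lower.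

C1-H1, the bond that breaks, sits on the imine carbon of the second reaction as drawn, next to the methyl group.

Counted off the drawings, the first reaction has eleven bonds to hydrogen at its start and the second eight. Above 2,500 cm-1 the first reaction has eleven modes in the two separate molecules and eleven at the saddle point, the second eight and seven; in both the first count equals the number of bonds to hydrogen atoms; the second reaction has one such mode fewer at its saddle point and one bond to hydrogen that breaks, C1-H1; the first reaction has none fewer and none that breaks. The modes above 2,500 cm-1 move the first reaction's barrier by -1.0 and the second's by -3.9 kcal/mol: the second reaction's part is the lower; all other modes together move the first's by +1.9 and the second's by +2.3 kcal/mol. The zero-point step is the lower where a hydrogen is among the atoms whose bonds form or break, as in 67 of 100 pairs of this kind; here every pair of the kind is counted, whichever step leads, and only the two zero-point steps are compared. The modes above 2,500 cm-1 are the stretches of the bonds to hydrogen; in the second reaction the hydrogen whose bond breaks has no such stretch at the saddle point, and that stretch's zero-point energy comes off the barrier; all other modes together close again 0.4 kcal/mol of the gap of 2.9 kcal/mol that the modes above 2,500 cm-1 put between the two zero-point steps.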